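The forecaster had the drawn structures, the bonds that change, the level and the medium. It saw no number of the calculation. It had no barrier, no length and no charge. So I start where it started, with the drawing.

The step on the page is `C[S:8]Cc1ccccc1Cl.[CH3:7][Br:1]>>C[S@+:8](Cc1ccccc1Cl)[CH3:7].[Br-:1]`. The step drawn here, read from left to right, is a bimolecular alkylation of a sulfide by an alkyl halide to a sulfonium salt. Partner A is `C[S:8]Cc1ccccc1Cl`, which bears S8, and partner B is `[CH3:7][Br:1]`, which bears Br1 and C7.

I read the drawing atom by atom. S8 carries a methyl group and a benzyl group. The ring of that benzyl group has a chlorine next to the point of attachment. C7 is a methyl carbon with three hydrogens, and it is bonded to Br1. One bond forms, S8-C7. One bond breaks, C7-Br1. On the right, S8 bears three carbon groups and a positive charge, and bromide stands alone as an anion.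

Now the forecaster's reasoning. The forecaster judged S8 a soft and polarizable attacker with two lone pairs. The forecaster thought the ring chlorine would reduce that nucleophilicity only slightly. It reasoned that a methyl carbon would be the easiest target for attack from the back. It reasoned that bromide would be a good leaving group. The forecaster argued that the neutral partners would separate charge along the way. It expected the polar medium to stabilise the transition state. The forecaster guessed a single figure for the enthalpy barrier above the complex.

The forecaster reasoned that the methyl transfer should be close to synchronous. It expected C7-Br1 to stretch beyond its resting length. It expected S8-C7 to stay longer than in the sulfonium product. The forecaster guessed one length for each bond at the saddle point. The forecaster concluded that near-equal stretching and forming would make the transition state central.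

I turn to the calculation. What does the path look like? The path has a single stage. Next I check the geometry around C7. The saddle point has an angle S8-C7-Br1 of 179° at the transition state.

I take the sulfur side now. The optimised structures have S8-C7 measuring 1.81 Å at the product end of the path and S8-C7 measuring 2.43 Å at the transition state. The forecast of 2.35 Å for S8-C7 was 0.08 Å too short, which counts as a hit.

The bromine side is my next stop. Here the structures have C7-Br1 measuring 1.97 Å at the reactant end of the path and C7-Br1 measuring 2.46 Å at the transition state. The forecast of 2.40 Å for C7-Br1 was 0.06 Å too short, which counts as a hit.

Lengths are settled, so I move to electrons. How far have the bonds come? Charges are IAO charges and bond orders are Wiberg bond orders in the IAO basis, at B3LYP-D3(BJ)/ma-def2-SVP (with p functions on hydrogen). The saddle point carries a bond order of 0.41 for S8-C7 at the transition state and a bond order of 0.50 for C7-Br1. S8-C7 stands at 41% of its change in bond order, and C7-Br1 stands at 51% of its change in bond order. The two forming and breaking bonds have made 46% of their change in bond order on average. The same structure has a synchronicity of 0.90 at the transition state. The blind forecast that the transition state would be central holds: the saddle point is central.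

Where has the charge gone? I go atom by atom. On sulfur I set S8 with a charge of 0.04 e at the reactant end of the path beside S8 with a charge of 0.29 e at the transition state. At the methyl carbon I set C7 with a charge of -0.41 e at the reactant end of the path beside C7 with a charge of -0.32 e at the transition state. At the leaving atom I set Br1 with a charge of -0.12 e at the reactant end of the path beside Br1 with a charge of -0.60 e at the transition state. For the molecules as wholes, partner A has given up 0.34 e of charge at the transition state, and partner B has taken up 0.34 e of charge at the transition state.

Which pair of frontier orbitals lies closer? The gap from the HOMO of partner B to the LUMO of partner A at B3LYP-D3(BJ)/ma-def2-SVP (with p functions on hydrogen), 6.8 eV, is larger than the gap from the HOMO of partner A to the LUMO of partner B at B3LYP-D3(BJ)/ma-def2-SVP (with p functions on hydrogen), 5.8 eV.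

Energies are the last question. The level is ωB97M-V/def2-TZVP//B3LYP-D3(BJ)/ma-def2-SVP (with p functions on hydrogen) in a conductor-like polarizable continuum model of acetonitrile and the energies are given in enthalpy, unless something else is named; a barrier is counted from the complex of the two partners; the geometries were optimised in that medium too. What does it take to bend each partner into its saddle shape? The electronic distortion energy of partner B at B3LYP-D3(BJ)/ma-def2-SVP (with p functions on hydrogen) in a conductor-like polarizable continuum model of acetonitrile, 21.3 kcal/mol, is larger than that of partner A, 0.8 kcal/mol. Against those costs the calculation has an electronic interaction energy of -10.8 kcal/mol between the two distorted partners at the transition state at B3LYP-D3(BJ)/ma-def2-SVP (with p functions on hydrogen) in a conductor-like polarizable continuum model of acetonitrile.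

Now the two ends of the step. Across them I get a reaction energy of -10.5 kcal/mol in enthalpy between the minima at the two ends of the path at ωB97M-V/def2-TZVP//B3LYP-D3(BJ)/ma-def2-SVP (with p functions on hydrogen) in a conductor-like polarizable continuum model of acetonitrile.

On to the climb itself. One figure from the calculation is a barrier of 11.2 kcal/mol in electronic energy above the separated molecules at B3LYP-D3(BJ)/ma-def2-SVP (with p functions on hydrogen) in a conductor-like polarizable continuum model of acetonitrile. The figure I finish on is a barrier of 18.1 kcal/mol in enthalpy above the complex of the two partners at ωB97M-V/def2-TZVP//B3LYP-D3(BJ)/ma-def2-SVP (with p functions on hydrogen) in a conductor-like polarizable continuum model of acetonitrile. The blind forecast of 22.0 kcal/mol for the barrier in enthalpy above the complex of the two partners at ωB97M-V/def2-TZVP//B3LYP-D3(BJ)/ma-def2-SVP (with p functions on hydrogen) in a conductor-like polarizable continuum model of acetonitrile was 3.9 kcal/mol too high.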